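Question: how high is the barrier for the cleavage of `N[C@@H:6]([CH:1]=O)[C@@H:5](N)[CH:7]=O` into `N/C=C/N` and `O=CC=O`, and how does that number move when the level of theory is changed?

The reacting atoms C1, C6, C5 and C7 form a ring of four atoms at the saddle point. The labelled equation is `N[C@@H:6]([CH:1]=O)[C@@H:5](N)[CH:7]=O>>N/[CH:6]=[CH:5]/N.O=[CH:1][CH:7]=O`. In the reactant these four carbons make an open chain. C6 and C5 are the two inner carbons, bonded to each other, and each carries an amino group. C1 is the carbon of the aldehyde group attached to C6, and C7 is the carbon of the aldehyde group attached to C5. Reading across to the products tells what has to happen. C6-C1 breaks and C5-C7 breaks, so both aldehyde groups leave the inner pair. C7-C1 forms, which joins the two aldehyde carbons into the dialdehyde `O=CC=O`. C5-C6 rises to a double bond, and the inner pair with its two amino groups becomes `N/C=C/N`. Four bonds change, and each is one edge of the four-atom ring.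

Two things are open. How high is the climb to a saddle point in which two carbon-carbon bonds are given up for one new bond and one double bond? And what does the pair of products cost against the reactant? Before any energy, the convention: unless something else is named, an energy here is an electronic energy at B3LYP-D3(BJ)/def2-SVP in the gas phase, and a barrier is counted from the minimum at the reactant end of the path. The saddle point and the minima on both sides of it were optimised at B3LYP-D3(BJ)/def2-SVP, and every other level enters as a single point on those geometries.

For the climb, the calculation gives a barrier of 56.4 kcal/mol in electronic energy above the minimum at the reactant end of the path at B3LYP-D3(BJ)/def2-SVP in the gas phase. For the products against the reactant it gives a reaction energy of 15.1 kcal/mol in electronic energy between the minima at the two ends of the path at B3LYP-D3(BJ)/def2-SVP in the gas phase.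

Now the levels in turn, starting with the same functional stripped of its dispersion term. The calculation then gives a barrier of 56.9 kcal/mol in electronic energy above the minimum at the reactant end of the path at B3LYP/def2-SVP//B3LYP-D3(BJ)/def2-SVP in the gas phase, together with a reaction energy of 15.5 kcal/mol in electronic energy between the minima at the two ends of the path at B3LYP/def2-SVP//B3LYP-D3(BJ)/def2-SVP in the gas phase. As for the term itself, at B3LYP-D3(BJ)/def2-SVP, in electronic energy, the D3(BJ) dispersion term moves the barrier, counted from the minimum at the reactant end of the path, by 0.5 kcal/mol, which counts as about the same.

The next functional comes with the triple-zeta basis set. Here the calculation gives a barrier of 59.9 kcal/mol in electronic energy above the minimum at the reactant end of the path at M06-2X/def2-TZVP//B3LYP-D3(BJ)/def2-SVP in the gas phase, and a reaction energy of 21.5 kcal/mol in electronic energy between the minima at the two ends of the path at M06-2X/def2-TZVP//B3LYP-D3(BJ)/def2-SVP in the gas phase. Against the level of the geometry, going from B3LYP-D3(BJ)/def2-SVP to M06-2X/def2-TZVP//B3LYP-D3(BJ)/def2-SVP, in electronic energy in the gas phase, raises the barrier, counted from the minimum at the reactant end of the path, by 3.5 kcal/mol.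

The third functional uses that same basis set. Its result is a barrier of 60.5 kcal/mol in electronic energy above the minimum at the reactant end of the path at ωB97M-V/def2-TZVP//B3LYP-D3(BJ)/def2-SVP in the gas phase, beside a reaction energy of 23.3 kcal/mol in electronic energy between the minima at the two ends of the path at ωB97M-V/def2-TZVP//B3LYP-D3(BJ)/def2-SVP in the gas phase. Against the level of the geometry, going from B3LYP-D3(BJ)/def2-SVP to ωB97M-V/def2-TZVP//B3LYP-D3(BJ)/def2-SVP, in electronic energy in the gas phase, raises the barrier, counted from the minimum at the reactant end of the path, by 4.1 kcal/mol.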